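Start with the groups, on the reaction as drawn, `CC(C)(C)[C@@H:2]1[C:5](C)=[CH:7][O:4]1>>CC(C)(C)/[CH:2]=[C:5](\C)[CH:7]=[O:4]`: C2 carries a tert-butyl group and one hydrogen, C5 carries a methyl group, C7 carries one hydrogen, and O4 carries nothing outside the ring. Going round the reactant reads C2, C5, C7, O4 and back to C2, so this is a ring of four members. Its one double bond is drawn between C5 and C7, inside the ring. O4 links that doubly bound C7 to the saturated C2, and C2 is the one stereocentre drawn. Note for later: the tert-butyl group stands on C2, an atom of the ring bond to oxygen, while the methyl group stands on C5, the middle carbon of the chain C2, C5, C7.

Now the other side of the arrow. The product has no ring. It is an open chain with an aldehyde at C7, a methyl group still on C5, and the tert-butyl group still on C2, and C2 is now an alkene carbon. No hydrogen changes its carbon, and no atom is gained or lost, so one molecule simply becomes an isomer of itself.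

Reading the bonds across the arrow, O4-C2 breaks. O4-C7 rises to a double bond. C5-C2 rises to a double bond. C7-C5 drops to a single bond. No new connection between atoms appears anywhere in the drawing: the chain of three carbons is there on both sides, and the oxygen stays on C7. What remains to ask is how high the barrier to this ring opening stands.

No structure was relaxed in a solvent: each number there rests on single points at the gas-phase geometries and is set against the gas phase; energies are electronic, at B3LYP-D3(BJ)/def2-SVP, the barrier counted from the minimum at the reactant end of the path; 0.5 kcal/mol or less counts as about the same. For the opening of the ring, the calculation finds a barrier of 25.5 kcal/mol in the gas phase. In acetonitrile the conductor-like model lowers the barrier by 1.7 kcal/mol and SMD lowers it by 1.4 kcal/mol. In toluene the conductor-like model lowers the barrier by 0.9 kcal/mol and SMD lowers it by 0.7 kcal/mol. Acetonitrile leaves the barrier 0.8 kcal/mol below where toluene leaves it, both in the conductor-like model. The charges are IAO charges. The labelled atoms are C2, C5, C7 and O4, the ring atoms of the reactant as drawn, where O4-C2 breaks, O4-C7 and C5-C2 rise to double bonds, and C7-C5 drops to a single bond. Signs aside, the labelled atoms bear 0.20 e more charge at the transition state than at the reactant end of the path. In every 100 steps computed alike whose labelled atoms bear over 0.10 e more charge, signs aside, at the transition state, acetonitrile in the conductor-like model lowers the barrier in 64, raises it in 15 and leaves it about the same in 21: this step belongs to the 64 with the lower barrier; in SMD acetonitrile lowers this step's barrier.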